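Let us begin with the ring of six atoms in which the bonds change, and with the reaction that builds it for the methyl member: `C[C:2]1=[CH:9][CH:3]=[CH:7]C1.c1coc(C[CH:5]=[O:1])n1>>C[C@:2]12C[C@H:7]([CH:3]=[CH:9]1)[C@@H:5](Cc1ncco1)[O:1]2`. Going round that ring we pass C2, C9, C3 and C7 of the diene, `C[C:2]1=[CH:9][CH:3]=[CH:7]C1`, then C5 and O1 of the aldehyde, `[O:1]=[CH:5]Cc1ncco1`. Two bonds form, C7-C5 and C2-O1, and they close the ring. As drawn, C5-O1, C9-C2 and C7-C3 each drop to a single bond, and C3-C9 rises to a double bond. A methylene carbon links C2 and C7 in the five-membered ring of the diene, and it stays bonded to both in the product.

Now the one change we make. The methyl group on C2 is replaced by a methoxy group, giving the diene `CO[C:2]1=[CH:9][CH:3]=[CH:7]C1`, while the aldehyde stays as it is. The group sits directly on a reacting atom: C2 gains a bond, the new one to O1.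

That puts some questions on the board. What happens to the barrier? How far has each new bond come at the two transition states? What about C7-C5, the new bond that does not touch C2? What charges sit on C2 and on O1? Where does each reaction end?

Let us take the barrier. Unless the sentence names something else, read every energy as electronic energy at ωB97M-V/def2-TZVP on geometries from B3LYP-D3(BJ)/def2-SVP in the gas phase and every barrier as measured from the separated molecules. The members are compared by their exo transition states, and the endo ones are left out. In the calculation, going from the methyl member to the methoxy member lowers the barrier in electronic energy above the separated molecules at ωB97M-V/def2-TZVP//B3LYP-D3(BJ)/def2-SVP in the gas phase by 4.4 kcal/mol, from 17.4 kcal/mol to 13.0 kcal/mol.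

Now the two transition states, one member beside the other. By bond order is meant the Wiberg bond order in the IAO basis, by charge the IAO charge, at B3LYP-D3(BJ)/def2-SVP. We start at the bond that touches the changed atom. How much of its change has C2-O1 made in each member? The share of its change in bond order that C2-O1 has made at the transition state of the methoxy member, 23%, is smaller than that at the transition state of the methyl member, 31%. Next we look across the ring, at C7-C5 and its two carbons. The two members are about the same in the share of its change in bond order that C7-C5 has made, the charge on C7 and the charge on C5, all at the transition state. Which of the two new bonds has come further inside each member? At the transition state of the methyl member, C7-C5 is further along than C2-O1, and at the transition state of the methoxy member, C7-C5 is further along than C2-O1.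

Back at C2, what charge does the atom carrying the group hold? The charge on C2 at the transition state of the methyl member, 0.17 e, is more negative than that at the transition state of the methoxy member, 0.32 e.

Where does each reaction end? For the whole step, the calculation has it that the reaction energy in electronic energy between the separate, relaxed molecules of the two sides at ωB97M-V/def2-TZVP//B3LYP-D3(BJ)/def2-SVP in the gas phase for the methyl member, -16.1 kcal/mol, and that for the methoxy member, -16.4 kcal/mol, are about the same. Returning to the barriers, we also find that the barrier in electronic energy above the separated molecules at B3LYP-D3(BJ)/def2-SVP in the gas phase for the methyl member, 12.9 kcal/mol, is higher than that for the methoxy member, 8.0 kcal/mol.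

That leaves O1, the oxygen bonded to C2 in the product. In the optimised structures, the charge on O1 at the transition state of the methyl member, -0.50 e, is more positive than that at the transition state of the methoxy member, -0.55 e.

Does the charge on O1 go along with the barrier here?

In this pair the lower barrier in electronic energy above the separated molecules at ωB97M-V/def2-TZVP//B3LYP-D3(BJ)/def2-SVP in the gas phase goes with the more negative charge on O1 at the transition state.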